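For the step `CC(C)(C)[C:8](=[O:3])[N-:1][N+:9]#[C:2]c1cccc(F)c1>>CC(C)(C)[c:8]1[o:3][c:2](-c2cccc(F)c2)[n:9][n:1]1`, how high is the barrier, and which kind of energy and which starting point stand behind that number?

The bond that has to be made is C2-O3, and the drawing shows no bond that breaks outright. Around it, the bonding of the chain is redrawn. C8-O3 drops to a single bond, and N1-C8 rises to a double bond. C2-N9 is triple in the reactant and drawn double in the product. The formal charges on N1 and N9 of the reactant are gone in the product. That product holds a ring with a tert-butyl group on one side and a fluorophenyl group on the other. The step drawn here, read from left to right, is a ring closure of an N-acyl nitrile imine to a 1,3,4-oxadiazole.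

Three questions are open. How high does the saddle point stand in bare electronic energy? How far does that number move from one kind of energy to the next? From where is it counted?

For all that comes, unless the sentence names something else, read every energy as electronic energy at ωB97M-V/def2-TZVP on geometries from B3LYP-D3(BJ)/def2-SVP in the gas phase and every barrier as measured from the reactant at its lowest located minimum. On this basis, the calculation finds a barrier that comes to 4.9 kcal/mol above the reactant at its lowest located minimum, in electronic energy at ωB97M-V/def2-TZVP//B3LYP-D3(BJ)/def2-SVP in the gas phase. Taking in zero-point energy, reactant and saddle point are separated by a barrier that comes to 4.5 kcal/mol above the reactant at its lowest located minimum, in electronic energy with zero-point energy at ωB97M-V/def2-TZVP//B3LYP-D3(BJ)/def2-SVP in the gas phase. Enthalpy brings a barrier that comes to 3.9 kcal/mol above the reactant at its lowest located minimum, in enthalpy at ωB97M-V/def2-TZVP//B3LYP-D3(BJ)/def2-SVP in the gas phase. Going from electronic energy to enthalpy at B3LYP-D3(BJ)/def2-SVP in the gas phase moves the barrier, counted from the reactant at its lowest located minimum, by 1.0 kcal/mol: the two values count as about the same. The free energy in its harmonic form gives a barrier that comes to 5.4 kcal/mol above the reactant at its lowest located minimum, in free energy (harmonic, 1 atm) at ωB97M-V/def2-TZVP//B3LYP-D3(BJ)/def2-SVP in the gas phase. Treating the low modes after Grimme yields a barrier that comes to 5.1 kcal/mol above the reactant at its lowest located minimum, in free energy (low modes after Grimme, 1 atm) at ωB97M-V/def2-TZVP//B3LYP-D3(BJ)/def2-SVP in the gas phase. Going from electronic energy to free energy (low modes after Grimme, 1 atm) at B3LYP-D3(BJ)/def2-SVP in the gas phase moves the barrier, counted from the reactant at its lowest located minimum, by 0.2 kcal/mol: the two values count as about the same.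

The standard state of a free energy for a dissolved species is the reference concentration at which that species is counted. With this reference, the harmonic treatment gives a barrier that comes to 5.4 kcal/mol above the reactant at its lowest located minimum, in free energy (harmonic, 1 M) at ωB97M-V/def2-TZVP//B3LYP-D3(BJ)/def2-SVP in the gas phase. The Grimme treatment of the low modes, at the same reference, gives a barrier that comes to 5.1 kcal/mol above the reactant at its lowest located minimum, in free energy (low modes after Grimme, 1 M) at ωB97M-V/def2-TZVP//B3LYP-D3(BJ)/def2-SVP in the gas phase.

There remains the starting point of the count. The step has one molecule on its left side, so no pair of partners and no complex enters. Counted from the minimum at the reactant end of the path, the calculation has a barrier that comes to 4.9 kcal/mol above the minimum at the reactant end of the path, in electronic energy at ωB97M-V/def2-TZVP//B3LYP-D3(BJ)/def2-SVP in the gas phase.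

The step leads to the ring. The path has a reaction energy that comes to -43.0 kcal/mol between the minima at the two ends of the path, in electronic energy at ωB97M-V/def2-TZVP//B3LYP-D3(BJ)/def2-SVP in the gas phase. It also has a reaction energy that comes to -33.1 kcal/mol between the minima at the two ends of the path, in electronic energy at B3LYP-D3(BJ)/def2-SVP in the gas phase.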